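Which bonds have to be made and broken, and between which labelled atoms, in `F[C:7]F.C[C:6](F)=[CH2:1]>>C[C@@:6]1(F)[C:7](F)(F)[CH2:1]1`?

The step drawn here, read from left to right, is an addition of a singlet carbene to an alkene (cyclopropanation).

Two bonds form, C7-C1 and C7-C6, and none breaks. C1-C6, drawn double on the left, drops to a single bond on the right.

What are the molecules on the left? The carbene `F[C:7]F` is difluorocarbene: its C7 bears two fluorines and nothing else. The alkene `[CH2:1]=[C:6](C)F` has C1 as a methylene end, with two hydrogens, and C6 bearing a fluorine and a methyl group.

What stands on the right? The product `C[C@:6]1(F)[CH2:1][C:7]1(F)F` is a cyclopropane, with a three-membered ring. Its ring atoms are C1, C6 and C7. C6 is drawn as a stereocentre: its four substituents are a fluorine, a methyl group, C1 and C7.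

Electronic energies in the gas phase are used throughout; reaction energies are differences between the separate, relaxed molecules of the two sides; only the level of the energy changes: the geometries are those of B3LYP-D3(BJ)/def2-SVP.

This step's reaction energy is -48.9 kcal/mol at B3LYP-D3(BJ)/def2-SVP and -40.7 kcal/mol at B3LYP-D3(BJ)/def2-TZVP; the shift is +8.2 kcal/mol.

Within the class, over 134 counted steps, the median shift is +9.4 kcal/mol and eight of ten fall between +8.7 kcal/mol and +10.1 kcal/mol; this step, one of those counted, lies under that span.

For a further step in this class, the estimate of the reaction energy at B3LYP-D3(BJ)/def2-TZVP is the value at B3LYP-D3(BJ)/def2-SVP plus 9.4 kcal/mol, allowing 0.7 kcal/mol, as far as that span reaches from the median; that margin is on the change of level alone.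

This step by the rule: -48.9 kcal/mol plus 9.4 kcal/mol comes to -39.5 kcal/mol, where B3LYP-D3(BJ)/def2-TZVP gives -40.7 kcal/mol, 1.2 kcal/mol away, outside the margin.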